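Question: for the step `C[NH:2][C@H:7](C)[NH:3][CH2:1]C>>[H]/[N:3]=[CH:7]/C.C[NH:2][CH2:1]C`, how high is the barrier, how long are the two partial bonds to C1 at the saddle point, and where does the transition state lie between the two sides?

The forecaster could see the drawn structures, the list of changing bonds, the method and the medium; it could see no number of the calculation. The reactant `C[NH:2][C@H:7](C)[NH:3][CH2:1]C` has a carbon, C7, that carries a methyl group and two nitrogens. N3 bears the ethyl group through its methylene carbon C1, and N2 bears a methyl group. On the product side stand two molecules, `[H]/[N:3]=[CH:7]/C` and `C[NH:2][CH2:1]C`. Set side by side, the drawings say that C1-N2 forms, that C1-N3 breaks, that C7-N2 breaks, and that C7-N3 rises to a double bond. The four reacting atoms C1, N3, C7 and N2 make up a ring of four atoms at the saddle point.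

From these drawings the forecaster reasoned as follows. It pictured a saturated carbon that would have to bridge two nitrogens at once inside a tight ring. The forecaster argued that such a carbon could not invert cleanly, and it judged the shift to be poorly allowed. The barrier was therefore expected to stand above what ordinary polar eliminations require. The forecaster thought that the methyl groups on N2 and on C7 would bring the barrier down a little, and that they would not change its character. On the lengths, the forecaster assumed that bond making and bond breaking at C1 would be balanced. It expected the two partial bonds to C1 to be of similar length, with the forming one expected to be slightly the longer. For the same reason the forecaster concluded that the transition state should be central.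

Now the calculation, geometry before energy. The saddle point shows 2.12 Å for C1-N2 and 2.37 Å for C1-N3 and 1.51 Å for C7-N2 at the transition state. Of the two contacts to the migrating carbon, C1-N3 at the transition state, 2.37 Å, is longer than C1-N2, 2.12 Å. A word on definitions comes next: bond orders are Wiberg bond orders in the IAO basis and charges are IAO charges, at B3LYP-D3(BJ)/def2-SVP on the data set's geometries. The calculation gives C1-N2 with a bond order of 0.42 at the transition state and C1-N3 with a bond order of 0.43. On the two breaking bonds: the bond order of C7-N2 at the transition state, 0.88, is larger than that of C1-N3, 0.43. In shares of the change: C1-N3 stands at 57% of its change in bond order at the transition state, C1-N2 stands at 41% of its change in bond order, and C7-N2 stands at 12% of its change in bond order. Averaged, the three forming and breaking bonds have made 37% of their change in bond order on average. The calculation also gives a synchronicity of 0.66 at the transition state.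

For the energies a convention is needed: unless something else is named, an energy here is an electronic energy at B3LYP-D3/TZVP in the gas phase, and a barrier is counted from the reactant as the data set optimised it on its own. The saddle point and the energies, at B3LYP-D3/TZVP, come from the RGD1 data set, which assigned the saddle point to this reaction with a trained classifier and reports no path followed from it at a DFT level; ours, on the data set's geometries, are the bond orders and charges, at B3LYP-D3(BJ)/def2-SVP. The calculation gives an 83.3 kcal/mol barrier in electronic energy at B3LYP-D3/TZVP in the gas phase (above the reactant as the data set optimised it on its own). Between the two sides it gives a reaction energy of 13.2 kcal/mol in electronic energy at B3LYP-D3/TZVP in the gas phase (between the molecules of the two sides, each as the data set optimised it on its own). For the back reaction it gives a 70.1 kcal/mol reverse barrier in electronic energy at B3LYP-D3/TZVP in the gas phase (above the separate products, each as the data set optimised it on its own).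

The verdicts, item by item. On the barrier: the blind forecast of 56.0 kcal/mol for the barrier in electronic energy at B3LYP-D3/TZVP in the gas phase (above the reactant as the data set optimised it on its own) came out 27.3 kcal/mol too low. On the forming bond: the blind forecast of 2.15 Å for C1-N2 at the transition state came out 0.03 Å too long, which counts as a hit. On the breaking bond at the same carbon: the forecast of 2.05 Å for C1-N3 came out 0.32 Å too short. On the position of the saddle point: the blind forecast that the transition state would be central does not hold: the transition state is early.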